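Two groups sit on or next to the reacting atoms of `CC(=O)N(C)[C:8]1=[CH:2][CH:7]=[CH:3][C@H:1]1[SiH:4](C)C`. C1, the saturated ring carbon, carries one hydrogen and the dimethylsilyl group, and the silicon of that group, Si4, holds two methyl groups and a hydrogen of its own. C8, directly bonded to C1, carries the amide group: its nitrogen is attached to the ring and also holds a methyl group and an acetyl group. C3, the other ring neighbour of C1, has one hydrogen and no substituent, and the same is true of C2 and C7. The ring has five carbon atoms and two double bonds. With its atoms labelled, the reactant is `CC(=O)N(C)[C:8]1=[CH:2][CH:7]=[CH:3][C@H:1]1[SiH:4](C)C`.

The reaction takes the dimethylsilyl group from C1 to C3 around the ring. Si4-C1 breaks and the new bond Si4-C3 forms, in the same step. The double bonds of the ring shift with it: C1-C8 rises to a double bond and C7-C2 rises to a double bond, while C3-C7 drops to a single bond and C2-C8 drops to a single bond. No atom enters or leaves, so reactant and product are isomers.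

The product is `CC(=O)N(C)[C:8]1=[CH:1][C@H:3]([SiH:4](C)C)[CH:7]=[CH:2]1`. Its ring again has five carbon atoms and two double bonds. C3 is now the saturated ring carbon, carrying the dimethylsilyl group and one hydrogen, and the silicon keeps its two methyl groups and its hydrogen. C1 now bears one hydrogen and no group. The amide group stays on C8, unchanged. In the reactant the two groups stand on directly bonded ring carbons; in the product C1 lies between them.

A card of this reaction's class is counted over 43 reactions that we have computed ourselves, each with a path that joins its two ends; each is, as drawn, a [1,5]-sigmatropic shift of a silyl group around a cyclopentadiene ring; all of them are computed here along the path that moves the silyl group from the saturated ring carbon to the neighbouring ring carbon on the side away from the ring's other group, and start from a 5-(dimethylsilyl)cyclopentadiene with a group at position 1, a 5-silylcyclopentadiene with a group at position 1 or a 5-(trimethylsilyl)cyclopentadiene with a group at position 1; this reaction, of which the same holds, is not among them. The level is ωB97M-V/def2-TZVP//B3LYP-D3(BJ)/def2-SVP in the gas phase, the energies are electronic, and a barrier counts from the minimum at the reactant end of the path. On the card the middle eight tenths of the barriers run from 12.3 kcal/mol to 14.3 kcal/mol, around a median of 12.8 kcal/mol: that median is the estimate for this reaction. Tried on its own members, each left out in turn, the median of the others misses the calculated barrier by 0.7 kcal/mol on the mean; 91% of these estimates lie within two kcal/mol. This reaction's barrier from the calculation itself is 14.2 kcal/mol. This barrier lies at the upper edge of the span in which eight of ten of the card's barriers lie. The estimate missed by 1.4 kcal/mol, too low; that is larger than the card's mean error of 0.7 kcal/mol. At the saddle point, Si4-C3 measures 2.14 Å to 2.20 Å in eight of ten of the card's reactions; the estimate, their median, is 2.15 Å, the calculated length 2.18 Å, 0.03 Å apart; Si4-C1 measures 2.14 Å to 2.19 Å in eight of ten of the card's reactions; the estimate, their median, is 2.16 Å, the calculated length 2.17 Å, 0.01 Å apart. By how far its bonds have changed, this is a central transition state.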